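Look first at what the forecaster had in front of it: the structures, the bonds that change, the level, the medium and the question it was asked. What it did not have, and what you must do without too, is any number from the calculation. Here is the reaction as drawn: `n12n([CH:3][CH:9]=[CH:5]C2)c(=O)n(c1=O)CS.[CH2:8]=[CH:7]S(=O)(=O)c1ccccc1>>c1ccccc1S(=O)(=O)[CH:7][CH2:8][C@@H:3]1[CH:9]=[CH:5]Cn2c(n(c(=O)n21)CS)=O`. As drawn, the step is an attack of a carbon radical on an alkene that bears an acceptor group.

What can you read off the drawing? C8 is the unsubstituted end of the alkene in the phenyl vinyl sulfone, and C7 carries the sulfonyl group. C3 sits in the ring of the substrate, and the one new bond, C3-C8, forms between these two carbons.

So what should fix the height of the barrier? The forecaster reasoned that the unpaired electron was spread over the allyl unit of C3, C9 and C5. It reasoned that the sulfonyl group would give C8 a low-lying acceptor orbital. Some polar help was expected from the nucleophilic character of the radical. That help should be limited by the pull of the two ring carbonyl groups. The forecaster thought the main cost would be the lost allyl delocalization as C3 pyramidalized. It expected the sulfonyl group to offer the new radical on C7 only modest stabilization. The forecaster concluded that the transition state should be somewhat later than for a simple alkyl radical. Soft modes should tighten at the transition state, and that should add to the free-energy barrier. What about the forming bond? The forecaster reasoned that a stabilized radical and a later transition state should bring C3 and C8 somewhat closer together.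

Now the calculation. Barriers start from the complex of the two partners, in gas-phase free energy (1 atm, 298 K, low modes treated after Grimme). Both energies and geometries were taken from a neural network potential named OrbMol v2.

How high is the step, then? The calculation gives a barrier of 16.3 kcal/mol, and the blind forecast of 13.0 kcal/mol for the barrier was 3.3 kcal/mol too low. The same step has a reaction energy of -1.0 kcal/mol, from the first minimum to the last. A single arrangement and conformer of the partners was followed, and a lower one may exist.

Next, look at the bonds around the reacting carbons. The alkene of the sulfone shows C8-C7 of length 1.32 Å in the path's first minimum, a C8-C7 distance of 1.37 Å at the transition state and a C8-C7 distance of 1.48 Å at the end of the path. In the ring, you find C9-C3 of length 1.39 Å at the reactant end, a C9-C3 distance of 1.45 Å in the transition structure and a C9-C3 distance of 1.50 Å at the path's product end. Its neighbour in the ring shows C5-C9 at 1.37 Å at the start of the path, a C5-C9 distance of 1.34 Å in the transition structure and a C5-C9 distance of 1.32 Å at the end of the path.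

That leaves the new bond itself, which comes out with C3-C8 of length 1.55 Å at the product end. Beside it stands a C3-C8 distance of 2.09 Å at the transition state. The forecast of 2.25 Å for C3-C8 lay 0.16 Å too long. The potential approximates ωB97M-V with def2-TZVPD.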